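`FC(F)(F)OC/[C:3](=[O+:1]/[O-:9])[CH2:2]OC(F)(F)F`

How far, and in which direction, does the barrier of the step below differ between two kinds of calculation on one set of geometries, does this step go with its class, and what is to be allowed for on a next step of that class? The reacting carbon C2 bears a trifluoromethoxy group and two hydrogens, one of them named H2, and it is bonded to C3. C2 and its trifluoromethoxy group make up one trifluoromethoxymethyl substituent on C3, and the other substituent on C3 is the same group again. C3 is drawn doubly bonded to O1. O1 carries a formal positive charge and is singly bonded to the end oxygen O9, which carries a formal negative charge. As drawn, the reaction is `FC(F)(F)OC/[C:3](=[O+:1]/[O-:9])[CH2:2]OC(F)(F)F>>FC(F)(F)OC/[C:3]([O:1][OH:9])=[CH:2]\OC(F)(F)F`. As drawn, from left to right, this step is a 1,4-shift of a hydrogen from the syn alkyl group of a carbonyl oxide to its end oxygen. The H2-C2 bond breaks, and H2 ends up on the end oxygen, where the new bond H2-O9 forms. C2-C3 rises to a double bond, and C3-O1 drops to a single bond. The product `[OH:9][O:1]/[C:3](=[CH:2]/OC(F)(F)F)COC(F)(F)F` has no formal charges. What is new in it is a hydroperoxy group on C3, with O9 bearing the former H2, and a carbon-carbon double bond at whose end C2 now bears one hydrogen and the trifluoromethoxy group. Gas phase, electronic energies, barriers from the reactant at its lowest located minimum; the geometries come from B3LYP-D3(BJ)/def2-SVP. The barrier of this step: 15.6 kcal/mol at B3LYP-D3(BJ)/def2-SVP; 16.9 kcal/mol at B3LYP-D3(BJ)/def2-TZVP; the move, +1.3 kcal/mol. In its class, 52 steps computed alike, the same change comes to +1.3 kcal/mol in the median and to between +0.6 kcal/mol and +1.8 kcal/mol in eight of ten: this step lies inside that span. For a next step of this class computed alike, add the class's median to its barrier at B3LYP-D3(BJ)/def2-SVP and allow 0.7 kcal/mol either way for the barrier at B3LYP-D3(BJ)/def2-TZVP: eight of ten or more of the counted steps lay inside. Left as it stands, this step's 15.6 kcal/mol at B3LYP-D3(BJ)/def2-SVP lies 1.3 kcal/mol from its barrier at B3LYP-D3(BJ)/def2-TZVP; the class's median added gives a sum of 16.9 kcal/mol, 0.0 kcal/mol away: within the allowance. The 52 steps counted include this step.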